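`CCOC(C)(C)[C:9]#[CH:4].C1CO[BH:2]O1`

C4-B2 and C9-H2 have to be made and B2-H2 has to be broken in the reaction `CCOC(C)(C)[C:9]#[CH:4].C1CO[BH:2]O1>>CCOC(C)(C)/[CH:9]=[CH:4]/[B:2]1OCCO1`. The step drawn here, read from left to right, is a hydroboration of an alkyne by a free monomeric borane, boron and hydrogen adding to one side over four centres. The left side holds two molecules. The alkyne is a terminal one: C4 carries one hydrogen and is triple-bonded to C9, and C9 carries a carbon that bears two methyl groups and an ethoxy group. The borane is a five-membered ring of one boron, two oxygens and two carbons, with the two carbons bonded to each other and each bonded to one oxygen. B2 carries H2 and both ring oxygens. The right side holds one molecule, an alkenyl boronate ester. New in it are C4-B2, which joins the terminal alkyne carbon to boron, and C9-H2, which puts a hydrogen on the internal alkyne carbon. Gone is B2-H2: H2 passes from B2 to C9. C4-C9, a triple bond in the alkyne, is a double bond in the product. C4 carries B2 and its own hydrogen, and C9 carries the former H2 and the ether-bearing carbon. As drawn, B2 and the ether-bearing carbon lie on opposite sides of the double bond. Each reaction energy is taken between the separate, relaxed molecules of the two sides; electronic energies in the gas phase are used throughout; the geometries come from B3LYP-D3(BJ)/def2-SVP and stay the same at both levels. From B3LYP/def2-SVP to B3LYP-D3(BJ)/def2-SVP this step's reaction energy goes from -49.2 kcal/mol to -54.1 kcal/mol; the shift is -4.9 kcal/mol. For this class (155 counted steps), the shift has a median of -5.3 kcal/mol, eight of ten from -7.7 kcal/mol to -4.1 kcal/mol; this step is among those counted and lies inside that span. For a further step in this class, its reaction energy at B3LYP/def2-SVP less 5.3 kcal/mol stands for the one at B3LYP-D3(BJ)/def2-SVP, give or take 2.4 kcal/mol (how far that span reaches from its median); it is the shift's spread that the margin measures: how near either level comes to the true value is another matter. This step by the rule: -49.2 kcal/mol less 5.3 kcal/mol comes to -54.5 kcal/mol; the value computed at B3LYP-D3(BJ)/def2-SVP is -54.1 kcal/mol; the difference, 0.4 kcal/mol, is inside the margin; if the 5.3 kcal/mol is left out, the gap comes to 4.9 kcal/mol.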